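Take two members side by side: the trifluoromethyl member, drawn with its labels as `CO[C:9]1=[CH:8][C@@H:7]2[O:10][C:6](=O)[C@H:4]1[C:1](C(F)(F)F)=[C:11]2C>>CO[c:9]1[cH:8][cH:7][c:11](C)[c:1](C(F)(F)F)[cH:4]1.O=[C:6]=[O:10]`, and the methoxy member, whose reactant is `CO[C:9]1=[CH:8][C@H:7]2[O:10][C:6](=O)[C@@H:4]1[C:1](OC)=[C:11]2C`. What do they have in common? Each reactant is a bridged lactone. Three bridges of two atoms each join the bridgehead carbons C4 and C7: C6 with O10, C9 with C8, and C1 with C11. C6 carries the carbonyl oxygen, C9 a methoxy group and C11 a methyl group.

What happens to this skeleton? Two bonds break, C4-C6 and C7-O10, and no new bond forms in the drawing. The bridge of C6 and O10 leaves as carbon dioxide, `O=C=O`. The six-membered ring of C4, C9, C8, C7, C11 and C1 stays behind and ends up as a benzene ring, which gives `COc1ccc(C)c(C(F)(F)F)c1` in one member and `COc1ccc(C)c(OC)c1` in the other.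

What differs from member to member? Only the group on C1. That carbon is bonded directly to the bridgehead C4, the atom that gives up its bond to C6, and it is double-bonded to C11, which is bonded to the other bridgehead, C7. The varied group therefore stands one bond away from C4 and two bonds away from C7. In the methoxy member, both neighbours of C4 in the ring carry a methoxy group.

The two further members are the bromo member, `CO[C:9]1=[CH:8][C@H:7]2[O:10][C:6](=O)[C@@H:4]1[C:1](Br)=[C:11]2C`, and the methylthio member, `CO[C:9]1=[CH:8][C@H:7]2[O:10][C:6](=O)[C@@H:4]1[C:1](SC)=[C:11]2C`. As drawn, the four fall into three kinds. The methoxy and methylthio members attach through oxygen and sulfur, each carrying a methyl group. The bromo member has a single halogen atom on C1. The trifluoromethyl member attaches through a carbon that carries three fluorine atoms.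

How high is the climb to the transition state in each member? What follows is electronic energy at ωB97M-V/def2-TZVP on geometries from B3LYP-D3(BJ)/def2-SVP in the gas phase wherever nothing else is named, with each barrier counted from the reactant at its lowest located minimum. Across the series, the calculation finds a range of 7.1 kcal/mol between the lowest and the highest value of the barrier in electronic energy above the reactant at its lowest located minimum at ωB97M-V/def2-TZVP//B3LYP-D3(BJ)/def2-SVP in the gas phase in the series. In rising order of the barrier in electronic energy above the reactant at its lowest located minimum at ωB97M-V/def2-TZVP//B3LYP-D3(BJ)/def2-SVP in the gas phase: the methoxy member, 13.9 kcal/mol; the methylthio member, 17.3 kcal/mol; the bromo member, 18.5 kcal/mol; the trifluoromethyl member, 21.0 kcal/mol.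

Now the reaction energies. In rising order of the reaction energy in electronic energy between the separate, relaxed molecules of the two sides at ωB97M-V/def2-TZVP//B3LYP-D3(BJ)/def2-SVP in the gas phase: the methoxy member, -43.3 kcal/mol; the bromo member, -40.4 kcal/mol, and the trifluoromethyl member, -40.1 kcal/mol, about the same; the methylthio member, -38.5 kcal/mol. Does the reaction energy change along with the barrier in these four members?

Among the four members, in three of the five pairs that differ in both, the lower barrier in electronic energy above the reactant at its lowest located minimum at ωB97M-V/def2-TZVP//B3LYP-D3(BJ)/def2-SVP in the gas phase goes with the lower reaction energy between the separate, relaxed molecules of the two sides, in the other two with the higher: the two do not go one way together; in one further pair the barrier differs though the reaction energy does not.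

Now to the two bonds that break. The bond orders are of Wiberg's kind, in the IAO basis and the charges are IAO charges, at B3LYP-D3(BJ)/def2-SVP. Where on the path does the saddle point stand? The transition state is early in all four members.

How far have the two bonds come on average at that point? The two breaking bonds have made 35% of their change in bond order on average at the transition state of the trifluoromethyl member, and the two breaking bonds have made 32% of their change in bond order on average at the transition state of the methoxy member. Beside these stand the other two members: the two breaking bonds have made 38% of their change in bond order on average at the transition state of the bromo member, and the two breaking bonds have made 34% of their change in bond order on average at the transition state of the methylthio member.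

Which of the two bonds has moved further in each member? At the transition state of the trifluoromethyl member, C4-C6 is less advanced than C7-O10, and at the transition state of the methoxy member, C4-C6 is less advanced than C7-O10. The remaining pair reads the same way in the calculation: at the transition state of the bromo member, C4-C6 is less advanced than C7-O10, and at the transition state of the methylthio member, C4-C6 is less advanced than C7-O10.

How evenly do the two bonds change from member to member? The optimised structures show a synchronicity of 0.58 at the transition state of the trifluoromethyl member and a synchronicity of 0.53 at the transition state of the methoxy member. Next come a synchronicity of 0.61 at the transition state of the bromo member and a synchronicity of 0.53 at the transition state of the methylthio member.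

One atom remains to ask about: C4, the bridgehead bonded to the carbon that bears the varied group. What charge does it carry at the saddle point? The calculation shows C4 with a charge of -0.21 e at the transition state of the trifluoromethyl member, beside C4 with a charge of -0.22 e at the transition state of the methoxy member. The other two members have C4 with a charge of -0.19 e at the transition state of the bromo member and C4 with a charge of -0.19 e at the transition state of the methylthio member.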